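`C[C:2](C)=[N:7][C:9](=[O:4])[N:5](C)O`

Two sigma bonds define this step: N5-C2 forms and N5-C9 breaks. In the reactant `C[C:2](C)=[N:7][C:9](=[O:4])[N:5](C)O`, N5 carries a methyl group and a hydroxyl group and is bonded to the carbonyl carbon C9. C9 is bonded in turn to O4 and to N7, and N7 is doubly bonded to C2, which bears two methyl groups. In the product `C[C:2](C)([N:7]=[C:9]=[O:4])[N:5](C)O`, N5 stands on C2, and the chain from N7 through C9 to O4 is drawn with two cumulated double bonds. The drawn structures show the accompanying changes: C2-N7 drops to a single bond, and C9-N7 rises to a double bond. The amino nitrogen thus moves from one end of the three-atom unit C9, N7, C2 to the other end. At the saddle point the reacting atoms N5, C9, N7 and C2 form a ring of four atoms.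

The saddle point and the minima on both sides were optimised at B3LYP-D3(BJ)/def2-SVP, and each of the other levels is a single point on those structures. How high is the climb to this four-membered arrangement, and how much does the number move when the level changes? The convention comes in here: unless something else is named, an energy here is an electronic energy at B3LYP-D3(BJ)/def2-SVP in the gas phase, and a barrier is counted from the minimum at the reactant end of the path. For the migration of N5 the calculation gives a 38.3 kcal/mol barrier in electronic energy above the minimum at the reactant end of the path at B3LYP-D3(BJ)/def2-SVP in the gas phase. The same saddle point shows a 40.5 kcal/mol barrier in electronic energy above the minimum at the reactant end of the path at B3LYP/def2-SVP//B3LYP-D3(BJ)/def2-SVP in the gas phase. Next in the series the calculation gives a 38.6 kcal/mol barrier in electronic energy above the minimum at the reactant end of the path at M06-2X/def2-TZVP//B3LYP-D3(BJ)/def2-SVP in the gas phase. The series closes with a 36.6 kcal/mol barrier in electronic energy above the minimum at the reactant end of the path at ωB97M-V/def2-TZVP//B3LYP-D3(BJ)/def2-SVP in the gas phase.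

What separates the two minima at the ends of the path? At the geometry's own level the calculation gives a 4.3 kcal/mol reaction energy in electronic energy between the minima at the two ends of the path at B3LYP-D3(BJ)/def2-SVP in the gas phase. It then gives a 6.4 kcal/mol reaction energy in electronic energy between the minima at the two ends of the path at B3LYP/def2-SVP//B3LYP-D3(BJ)/def2-SVP in the gas phase. The calculation further yields a 1.5 kcal/mol reaction energy in electronic energy between the minima at the two ends of the path at M06-2X/def2-TZVP//B3LYP-D3(BJ)/def2-SVP in the gas phase. The remaining value is a 2.0 kcal/mol reaction energy in electronic energy between the minima at the two ends of the path at ωB97M-V/def2-TZVP//B3LYP-D3(BJ)/def2-SVP in the gas phase.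

The shifts of the barrier against the geometry's own level come in the same order of levels. According to the calculation, in electronic energy in the gas phase, the change from B3LYP-D3(BJ)/def2-SVP to B3LYP/def2-SVP//B3LYP-D3(BJ)/def2-SVP raises the barrier, counted from the minimum at the reactant end of the path, by 2.1 kcal/mol. For the next level, in electronic energy in the gas phase, the change from B3LYP-D3(BJ)/def2-SVP to M06-2X/def2-TZVP//B3LYP-D3(BJ)/def2-SVP moves the barrier, counted from the minimum at the reactant end of the path, by 0.3 kcal/mol, which counts as about the same. For the remaining level, in electronic energy in the gas phase, the change from B3LYP-D3(BJ)/def2-SVP to ωB97M-V/def2-TZVP//B3LYP-D3(BJ)/def2-SVP lowers the barrier, counted from the minimum at the reactant end of the path, by 1.7 kcal/mol.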